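Of the four atoms that take up new bonds in `C[N-:4][N+:7]#[C:2]C(F)(F)F.CC(C)C[C:6]#[CH:9]>>CC(C)C[c:6]1[n:4](C)[n:7][c:2](C(F)(F)F)[cH:9]1`, three carry a carbon group and one, C9, carries a hydrogen. In `C[N-:4][N+:7]#[C:2]C(F)(F)F`, a methyl group sits on N4, which bears the formal negative charge, and a trifluoromethyl group sits on C2. N7, which bears the formal positive charge, stands between these two atoms, joined to N4 by a single bond and to C2 by a triple bond. In `CC(C)C[C:6]#[CH:9]`, an isobutyl group is attached through its methylene carbon to C6, and C6 is joined to C9 by a triple bond. The step drawn here, read from left to right, is a 1,3-dipolar cycloaddition of a nitrile imine to an alkyne. The product `CC(C)C[c:6]1[cH:9][c:2](C(F)(F)F)[n:7][n:4]1C` is a pyrazole, a five-membered ring of two adjacent nitrogens and three carbons, and it carries no formal charge. C2-C9 and N4-C6 are the new bonds, and each links an end of the nitrile imine to an end of the alkyne. The triple bonds between C2 and N7 and between C9 and C6 are gone from the product side, where each of these atom pairs is joined by a ring bond. Each reaction energy is taken between the separate, relaxed molecules of the two sides; one set of geometries, optimised at B3LYP-D3(BJ)/def2-SVP, serves both levels; electronic energies in the gas phase are used throughout. For this step the calculation gives a reaction energy of -117.1 kcal/mol at B3LYP-D3(BJ)/def2-SVP and of -108.2 kcal/mol at B3LYP-D3(BJ)/def2-TZVP, a shift of +8.9 kcal/mol. Within the class, over 384 counted steps, the shift has its median at +8.7 kcal/mol; +7.9 kcal/mol to +10.2 kcal/mol holds eight of ten; this step is among those counted and lies inside that span. For a further step of this class, the reaction energy at B3LYP-D3(BJ)/def2-TZVP is estimated as the one at B3LYP-D3(BJ)/def2-SVP plus 8.7 kcal/mol, with a margin of 1.5 kcal/mol, as far as that span reaches from the median; the margin tells how well the one level can stand in for the other in this class, not how accurate either is. Applied to this step, the rule turns -117.1 kcal/mol into -108.4 kcal/mol (plus 8.7 kcal/mol); the calculation at B3LYP-D3(BJ)/def2-TZVP has -108.2 kcal/mol; the two values lie 0.2 kcal/mol apart, inside the margin.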